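`C[C:9]1=[N:1][C:8](C)=[C:6](N)[CH:2]1N`

Student: When this five-membered ring opens, what does the molecule look like on the way, and how high does the energy go?

Begin with the bonds. C2-C9 breaks, and it is the only bond of the ring that is lost as drawn. Three others take part: C2-C6 rises to a double bond, C6-C8 drops to a single bond, and C8-N1 rises to a double bond. The reactant is `C[C:9]1=[N:1][C:8](C)=[C:6](N)[CH:2]1N`, a ring of five atoms made of C9, N1, C8, C6 and C2. C9 and C8 each carry a methyl group, C6 and C2 each carry an amino group, and C2 also bears a hydrogen. The product is `C[C-:9]=[N+:1]=[C:8](C)/[C:6](N)=[CH:2]/N`, an open chain in which N1 is drawn with a positive formal charge and C9 with a negative one. All five ring atoms are reacting atoms, so the transition state has the shape of that same ring of five.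

That leaves several things open. How long is C2-C9 at the two ends of the stretch in which the bonds change? Where on that stretch does the transition state lie? How high is the barrier?

Two conventions are needed for the walk along the path. On energies, barriers are counted from the minimum at the reactant end of the path; unless something else is named they are given in electronic energy, in the gas phase, at B3LYP-D3(BJ)/def2-SVP. On the bonds, by bond order is meant the Wiberg bond order in the IAO basis, by charge the IAO charge.

Start at the reactant end and look at the one bond that has to go. The calculation gives the following for the molecule there: 1% into the stretch of the path in which the bonds change, the electronic energy at B3LYP-D3(BJ)/def2-SVP in the gas phase stands at 14.1 kcal/mol above the minimum at the reactant end of the path; C2-C9 is 1.62 Å long (bond order 0.91).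

Next, ask where the breaking bond reaches its midpoint. According to the calculation, C2-C9 is half changed at 48% of the stretch of the path in which the bonds change.

Now to the top of the path. For its place, the calculation finds that the transition state lies at 72% of that stretch. On the same matter, judged by how far the bond changes have come, the transition state is late. Does the path pause anywhere between the two ends? As the calculation has it, the path has a single stage.

How high is that top? For the ring opening the calculation gives a barrier of 46.3 kcal/mol in electronic energy above the minimum at the reactant end of the path at B3LYP-D3(BJ)/def2-SVP in the gas phase. A second treatment on the same geometries gives a barrier of 53.0 kcal/mol in electronic energy above the minimum at the reactant end of the path at ωB97M-V/def2-TZVP//B3LYP-D3(BJ)/def2-SVP in the gas phase.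

Finally, go on to the product end and look once more at the distance between C2 and C9, and at the energy that goes with it. The calculation finds that 98% into the stretch of the path in which the bonds change, the electronic energy at B3LYP-D3(BJ)/def2-SVP in the gas phase stands at 44.4 kcal/mol above the minimum at the reactant end of the path; C2-C9 is 2.88 Å long (bond order 0.11).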